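Look at the drawing with me: `N#CC[N:3]=[N+:4]=[N-:6].CC(=O)OC[C:5]#[C:1]C>>CC(=O)OC[c:5]1[n:3](CC#N)[n:4][n:6][c:1]1C`. Start with the azide on the left. It is a chain of three nitrogens, N3, N4 and N6. N3 bears a methylene group, and that methylene carries a cyano group. N4 holds the formal positive charge, and N6, at the open end of the chain, holds the formal negative charge. You see that N4-N6 is drawn as a double bond.

Now the alkyne. C5 and C1 are joined by a triple bond. C5 bears a methylene group tied to the oxygen of an acetate ester, and C1 bears a plain methyl group. Neither carbon of the triple bond carries a hydrogen.

Turn to the right side. The product as drawn holds a five-membered ring of three nitrogens and two carbons. The methylene with its cyano group stays on N3, the methylene with its ester stays on C5, and the methyl group stays on C1. Two bonds form, N3-C5 and N6-C1, and that closes the ring. Read round the ring and you pass N3, N4, N6, C1 and C5, and C5 closes back on N3. The drawing joins N3, the nitrogen with the substituent, to the carbon with the ester side chain, and N6, the bare end of the azide, to the carbon with the methyl group.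

What kind of step is this? As drawn, from left to right, this step is a 1,3-dipolar cycloaddition of an azide to an alkyne. The path runs in one stage.

A word on how to read what comes next: unless the sentence names something else, read every energy as electronic energy at B3LYP-D3(BJ)/def2-SVP in the gas phase and every barrier as measured from the complex of the two partners. Also, by bond order is meant the Wiberg bond order in the IAO basis, by charge the IAO charge.

Take the pairs N3 and C5, N6 and C1, as you walk along the path: 26% of the way along the stretch of the path in which the bonds change, the electronic energy at B3LYP-D3(BJ)/def2-SVP in the gas phase lies 20.9 kcal/mol above the complex of the two partners; N3-C5 measures 2.31 Å (bond order 0.21), N6-C1 measures 2.16 Å (0.27). Where does the transition state lie? The transition state comes at 29% of the stretch of the path in which the bonds change. How high is the climb to that saddle point? The calculation gives a 21.1 kcal/mol barrier above the complex of the two partners, in electronic energy at B3LYP-D3(BJ)/def2-SVP in the gas phase. It also assigns that saddle point a 25.0 kcal/mol barrier above the complex of the two partners, in electronic energy at ωB97M-V/def2-TZVP//B3LYP-D3(BJ)/def2-SVP in the gas phase. How far have the two forming bonds changed there? The two forming bonds have made 22% of their change in bond order at the transition state, on average: by that measure (under 40% early, over 60% late) it is early; where it lies on the way, in per cent of the stretch, is another measure.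

Look again at N3-C5 and N6-C1: 99% of the way along the stretch of the path in which the bonds change, the electronic energy at B3LYP-D3(BJ)/def2-SVP in the gas phase lies 47.4 kcal/mol below the complex of the two partners; N3-C5 measures 1.49 Å (bond order 1.13), N6-C1 measures 1.38 Å (1.27). From the point at 99% of that stretch the energy has 17.8 kcal/mol yet to fall to the minimum at the product end of the path. In the calculation the step has a reaction energy that comes to -65.2 kcal/mol between the minima at the two ends of the path, in electronic energy at B3LYP-D3(BJ)/def2-SVP in the gas phase.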